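`O=[C:1]1[CH:8]=[C:4](c2ccccc2)[C@@H:9]1C(F)(F)F>>O=[C:1]=[CH:8]/[C:4](c1ccccc1)=[CH:9]\C(F)(F)F`

`O=[C:1]1[CH:8]=[C:4](c2ccccc2)[C@@H:9]1Cl>>O=[C:1]=[CH:8]/[C:4](c1ccccc1)=[CH:9]\Cl`

Read from left to right, both reactions drawn here are of one class: each is an electrocyclic ring opening of a cyclobutenone to a vinylketene.

Both reactions share one reacting framework. Each reactant is a cyclobutenone: a four-membered carbon ring that carries a ketone and one ring double bond. Around the ring, C1 is the carbonyl carbon, C8 bears a hydrogen, C4 bears a phenyl group, and C9 is the saturated ring carbon, with one hydrogen and one further substituent. C8 and C4 are joined by the ring double bond, and C9 closes the ring through its bond to C1. In the trifluoromethyl member and in the chloro member alike, C1-C9 breaks and the ring opens; no new bond forms between atoms that were apart. Along the remaining chain of atoms the drawn bonds shift: C1-C8 rises to a double bond, C4-C9 rises to a double bond, and C8-C4 drops to a single bond. The carbonyl oxygen stays on C1 and the phenyl group stays on C4. The one group that differs is the substituent on C9: a trifluoromethyl group, attached through its carbon, in the trifluoromethyl member, and a chlorine atom in the chloro member. It sits directly on a reacting atom, one end of the breaking bond C1-C9. Each product is an open chain, a vinylketene, with C1 and C8 as the ketene carbons and C9 as the terminal vinyl carbon, still bearing the varied group.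

Electronic energy and the level B3LYP-D3(BJ)/def2-SVP apply to every barrier here; no structure is optimised anew in the solvent model: the geometries are the gas-phase ones; the zero of both barriers is the reactant at its lowest located minimum; a gap is called only where it is larger than 1.0 kcal/mol.

The barriers in the gas phase are 25.3 kcal/mol for the trifluoromethyl member and 32.5 kcal/mol for the chloro member; the trifluoromethyl member's is the lower by 7.2 kcal/mol.

In a conductor-like polarizable continuum model of toluene, the trifluoromethyl member has a barrier of 26.2 kcal/mol and the chloro member one of 33.5 kcal/mol; the gap is 7.3 kcal/mol, and the lower barrier is the trifluoromethyl member's.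

With the change of medium the trifluoromethyl member's barrier moves by +0.9 kcal/mol and the chloro member's by +1.0 kcal/mol; the chloro member's barrier less the trifluoromethyl member's makes a gap of +7.2 kcal/mol before the change and of +7.3 kcal/mol after, a move of 0.1 kcal/mol.

With 350 pairs of 307 reactions of this class counted, the sizes of the moves have these medians: 0.8 kcal/mol for a barrier, 0.2 kcal/mol for a gap; for eight of ten gaps the move is 0.4 kcal/mol or less; counted over the 237 pairs whose gap is called in the gas phase: the same order in the conductor-like model of toluene in 224, the other order in none, too close to call in 13; this pair is one of those counted.

Turning to a further pair of the class, the estimate of the gap in the conductor-like model of toluene is the gap in the gas phase, to within 0.4 kcal/mol in eight cases of ten; a barrier by itself moves by 0.8 kcal/mol in the median, at least twice as far as a gap (0.2 kcal/mol); these numbers are on the change of medium alone, not on how true the continuum model is.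

With 0.1 kcal/mol, the move of this pair's gap lies within the allowance of 0.4 kcal/mol; the order of the two holds, with the trifluoromethyl member the lower in the gas phase as in the conductor-like model of toluene.

How often such an estimate holds was counted on some computed cases of the class; for further cases it may hold less often.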